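The forecaster thought first about what the drawing alone could give away. The drawing is `C[Si](C)(C)C[C:8](=[CH2:5])[CH2:6][S@:1](C)=[O:7]>>C[Si](C)(C)C[C:8]([CH2:5][O:7][S:1]C)=[CH2:6]`. The step drawn here, read from left to right, is a [2,3]-sigmatropic rearrangement of an allylic sulfoxide or selenoxide (the Mislow-Evans type).

On the left, S1 carries a methyl group and the oxygen O7, and it is bonded to the methylene carbon C6. C6 is joined to C8, which bears the trimethylsilylmethyl group and a double bond to the methylene end C5. On the right, O7 stands between C5 and S1, and the double bond joins C8 to C6. C5-O7 forms and C6-S1 breaks; C8-C6 rises to a double bond, C5-C8 drops to a single bond, and S1-O7 drops to a single bond. The reacting atoms S1, O7, C5, C8 and C6 form a ring of five atoms at the transition state.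

The forecaster reasoned that these five atoms would shift in one cyclic arrangement. It argued that no charge would be created in a gross sense. The forecaster concluded that the barrier should suit a facile process. The forecaster expected the trimethylsilylmethyl group on C8 to lower the barrier by a small amount and the methyl group on S1 to play no part. The forecaster thought that free-energy corrections should change little for a step of one molecule.

The forecaster assumed that the product would be somewhat less stable than the reactant, and it concluded that the transition state should not sit very early. The forecaster expected the forming C5-O7 and the breaking C6-S1 to be stretched by a similar fraction beyond their bonded lengths. That balance should give a central transition state, with bond making and bond breaking well synchronized.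

The geometry comes first, beginning with the breaking bond. In the calculation, the path sets out with C6-S1 measuring 1.88 Å at the reactant end of the path. The optimised transition state has C6-S1 measuring 2.50 Å at the transition state. The forecast of 2.40 Å for C6-S1 turned out 0.10 Å too short, which counts as a hit.

The forming bond is next. The path closes with C5-O7 measuring 1.44 Å at the product end of the path. The transition state has C5-O7 measuring 2.12 Å at the transition state. The forecast of 2.05 Å for C5-O7 turned out 0.07 Å too short, which counts as a hit.

How far have the bonds come at that point? By bond order is meant the Wiberg bond order in the IAO basis, by charge the IAO charge, at B3LYP-D3(BJ)/def2-SVP. The transition state carries a bond order of 0.34 for C5-O7 at the transition state and a bond order of 0.34 for C6-S1. Around them, the structure shows a bond order of 1.43 for C8-C6, a bond order of 1.45 for C5-C8 and a bond order of 1.16 for S1-O7. C5-O7 has covered 35% of the way to its product bond order, and C6-S1 has covered 59% of the way to its product bond order. On average the two forming and breaking bonds stand at 47% of their change in bond order, with a synchronicity of 0.75 at the transition state. The blind forecast that the transition state would be central holds: the saddle point is central. At the transition state, C6-S1 is further along than C5-O7, and the path runs in one stage. By their progress in bond order, bond making and bond breaking are less well synchronized than the forecaster expected.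

The sulfur and the oxygen also carry charge along the way. The reactant end of the path has S1 with a charge of 1.03 e at the reactant end of the path and O7 with a charge of -0.87 e. The transition state has S1 with a charge of 0.66 e at the transition state and O7 with a charge of -0.70 e.

What remains is the height of the path. The setting, unless another is named: free energy (harmonic, 1 M), ωB97X-D/def2-TZVP//B3LYP-D3(BJ)/def2-SVP, the gas phase, with a barrier measured from the minimum at the reactant end of the path. The two ends of the path are separated by a reaction energy that comes to 1.6 kcal/mol in free energy (harmonic, 1 M) between the minima at the two ends of the path at ωB97X-D/def2-TZVP//B3LYP-D3(BJ)/def2-SVP in the gas phase. For the climb itself, one set of structures, the saddle point and the minima on both sides as optimised at B3LYP-D3(BJ)/def2-SVP, gives a barrier in free energy (harmonic, 1 M) above the minimum at the reactant end of the path in the gas phase of 13.5 kcal/mol at B3LYP-D3(BJ)/def2-SVP, 21.1 kcal/mol at M06-2X/6-311+G(d,p), 20.8 kcal/mol at M06-2X/6-31G(d), 21.5 kcal/mol at ωB97X-D/6-311+G(d,p) and 27.1 kcal/mol at ωB97X-D/def2-TZVP. The blind forecast of 22.0 kcal/mol for the barrier in free energy (harmonic, 1 M) above the minimum at the reactant end of the path at ωB97X-D/def2-TZVP//B3LYP-D3(BJ)/def2-SVP in the gas phase turned out 5.1 kcal/mol too low.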